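The diene `N#C[C:4]1=[CH:5][CH:9]=[CH:8]C1` and the aldehyde `C[CH:2]=[O:3]` can join in four ways, and the fork has two branches. One branch is the orientation of the carbon-oxygen double bond along the diene. The diene termini are C4, which bears the cyano group, and C8, which bears a hydrogen. In the two meta paths the bond C8-C2 forms and the bond C4-O3 forms; in the two ortho paths the bond C4-C2 forms and the bond C8-O3 forms. The other branch is the shape of the approach, endo or exo, which fixes the configuration at the methyl-bearing carbon C2 in the bicyclic product. The exo meta path gives `C[C@H:2]1[O:3][C@:4]2(C#N)[CH:5]=[CH:9][C@H:8]1C2`, the endo ortho path `C[C@H:2]1[O:3][C@H:8]2[CH:9]=[CH:5][C@:4]1(C#N)C2`, the endo meta path `C[C@@H:2]1[O:3][C@:4]2(C#N)[CH:5]=[CH:9][C@H:8]1C2` and the exo ortho path `C[C@@H:2]1[O:3][C@H:8]2[CH:9]=[CH:5][C@:4]1(C#N)C2`. In every path the reacting atoms form a ring of six atoms at the transition state, the two diene double bonds each drop to a single bond, a new double bond appears between C5 and C9, and C2-O3 drops to a single bond. Three questions are open. How far has each new bond come at each saddle point? How high is each barrier? Does the reaction energy go along with it?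

The geometries come before the energies, and one convention is needed: bond orders are Wiberg bond orders in the IAO basis, at B3LYP-D3(BJ)/def2-SVP. The saddle point of the exo meta approach has lengths of 1.91 Å for C8-C2 and 2.08 Å for C4-O3 at the transition state of the exo meta path. There C8-C2 has covered 57% of the way to its product bond order, while C4-O3 has covered 36% of the way to its product bond order. On the balance of the two bonds, at the transition state of the exo meta path, C8-C2 is further along than C4-O3. The endo ortho approach places oxygen at the unsubstituted terminus, and its optimised structure has lengths of 2.08 Å for C4-C2 and 1.90 Å for C8-O3 at the transition state of the endo ortho path. In bond-order terms C4-C2 has covered 49% of the way to its product bond order, and C8-O3 has covered 49% of the way to its product bond order. The comparison of this pair of bonds is that at the transition state of the endo ortho path, C4-C2 and C8-O3 are about equally far along. The endo meta saddle point shows lengths of 1.91 Å for C8-C2 and 2.06 Å for C4-O3 at the transition state of the endo meta path, and at the transition state of the endo meta path, C8-C2 is further along than C4-O3. The exo ortho saddle point shows lengths of 2.09 Å for C4-C2 and 1.90 Å for C8-O3 at the transition state of the exo ortho path, and at the transition state of the exo ortho path, C4-C2 and C8-O3 are about equally far along. As for the position along the reaction coordinate, the transition state is central in all four paths.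

The energies need their convention as well: what follows is electronic energy at ωB97M-V/def2-TZVP on geometries from B3LYP-D3(BJ)/def2-SVP in the gas phase wherever nothing else is named, with each barrier counted from the separated molecules. The four barriers from the common zero stand, in rising order of the barrier in electronic energy above the separated molecules at ωB97M-V/def2-TZVP//B3LYP-D3(BJ)/def2-SVP in the gas phase: the endo ortho path, 21.5 kcal/mol; the exo ortho path, 23.0 kcal/mol; the endo meta path, 25.2 kcal/mol; the exo meta path, 26.3 kcal/mol. The spread among them is a range of 4.8 kcal/mol between the lowest and the highest value of the barrier in electronic energy above the separated molecules at ωB97M-V/def2-TZVP//B3LYP-D3(BJ)/def2-SVP in the gas phase in the series. Within the ortho orientation the two approaches are separated as follows: the barrier in electronic energy above the separated molecules at ωB97M-V/def2-TZVP//B3LYP-D3(BJ)/def2-SVP in the gas phase of the endo ortho path lies 1.5 kcal/mol below that of the exo ortho path. Across the two orientations, with the endo shape kept, the barrier in electronic energy above the separated molecules at ωB97M-V/def2-TZVP//B3LYP-D3(BJ)/def2-SVP in the gas phase of the endo ortho path lies 3.7 kcal/mol below that of the endo meta path. The computed verdict is that the endo ortho path is favoured over the exo ortho path, of the paths computed.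

The product side remains. The four bicyclic ethers differ in which bridgehead carries the cyano group and in the configuration at C2, and the calculation places them, in rising order of the reaction energy in electronic energy between the separate, relaxed molecules of the two sides at ωB97M-V/def2-TZVP//B3LYP-D3(BJ)/def2-SVP in the gas phase: the endo ortho path, -8.5 kcal/mol, and the exo ortho path, -8.3 kcal/mol, about the same; the endo meta path, -6.0 kcal/mol, and the exo meta path, -5.9 kcal/mol, about the same. Does the reaction energy go along with the barrier here? Among the four paths, in every pair that differs in both, the lower barrier in electronic energy above the separated molecules at ωB97M-V/def2-TZVP//B3LYP-D3(BJ)/def2-SVP in the gas phase goes with the lower reaction energy between the separate, relaxed molecules of the two sides; in two further pairs the barrier differs though the reaction energy does not.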